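`[C:2]([N:1]([C:5](C)(C(NCC=C)=O)C)[CH:6]1CC1)(=[O:4])[c:3]1cccnc1`

A: The part that moves is C2-N1, the link between a carbonyl carbon and its nitrogen: `[C:2]([N:1]([C:5](C)(C(NCC=C)=O)C)[CH:6]1CC1)(=[O:4])[c:3]1cccnc1`.

B: No bond forms or breaks: this is a rotation around the bond from carbon to nitrogen of a tertiary amide.

A: Read the neighbours on that link first. N1 carries C6, a ring carbon of a cyclopropyl group, and C5, a quaternary carbon bearing methyl groups and a further carbonyl, which leads on to an allyl amide. C2 carries O4 and C3, and C3 belongs to a pyridine ring.

B: Both energies and geometries were obtained with a neural network potential named OrbMol v2.

A: The drawing leaves several things open. Which group on N1 faces O4, and does it stay there? How tall is the barrier? Does the end return to the level of the start?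

B: Take the groups on nitrogen to begin with. C6 and C5 trade places: C6 is on the side of O4 before the turn, C5 after the turn.

A: Where do they point at the top of the path?

B: At the transition state both groups on N1 lean toward O4, one on each face of the carbonyl plane.

A: Can you put angles on that passage?

B: At the transition state the torsion angle O4-C2-N1-C5 comes to 66°; it is about 115° before the turn and about 25° after the turn. Before the turn the torsion O4-C2-N1-C6 is about -30°, at the transition state -73°, after the turn about -125°.

A: Does the nitrogen turn pyramidal on the way over?

B: The sum of the three bond angles at N1 is 350° before the turn, about 345° at the transition state and 353° after the turn.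

A: Does C2-N1 stretch at the top, and does C2-O4 respond?

B: C2-N1 reads 1.43 Å at the transition state, against 1.40 Å before the turn and 1.38 Å after the turn. At the transition state C2-O4 measures 1.21 Å; it is 1.22 Å before the turn and 1.22 Å after the turn.

A: Does the pyridine ring sit still while all this happens, and does its link to C2 change length?

B: C2-C3 turns as well on the way. C2-C3 keeps the value 1.49 Å from start to end.

A: Now the energies, with the reference stated.

B: Numbers mean gas-phase electronic energy, counted from the starting minimum, unless noted.

A: The turn takes a climb of 3.0 kcal/mol in electronic energy to the saddle point, and the thermal count gives 3.0 kcal/mol as the free energy of activation at 298 K and one atmosphere (Grimme's treatment of low modes).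

B: The path started from a single initial conformer.

A: And the far side of the path? The end lies at 0.0 kcal/mol in electronic energy against the start, which counts as level.

B: Were both routes over the top computed?

A: Only one of the two ways over the top was calculated.

B: What does the step come to with thermal terms included?

A: The free energy of the step at 298 K comes to 0.2 kcal/mol.

B: OrbMol v2 imitates ωB97M-V/def2-TZVPD.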